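The forecaster thought first of a fragmentation in which everything goes at once. I retell that before I touch a number. The molecule is `CC(=O)OC(O)O`. With labels it reads `O=[C:2]([O:1][CH:6]([OH:9])[OH:10])[CH3:3]`.

I read the drawing. C2 is the carbonyl carbon. It carries the methyl carbon C3 and the ester oxygen O1. O1 is joined to C6. C6 bears H6 and the two hydroxyl oxygens O9 and O10. The products are `[CH4:3]`, `O=[C:2]=[O:1]` and `[H]/[O+:9]=[C-:6]\[OH:10]`. So I can list what has to happen. C3-C2 breaks. C6-O1 breaks. C6-H6 breaks. C3-H6 forms. Three bonds break, one bond forms.

Now the forecaster's line of thought. The forecaster pictured C3, C2, O1, C6 and H6 as a small cycle through which the hydrogen would have to pass. It reasoned that cutting a carbon-carbon single bond would be costly. It thought the methyl carbon a poor place to deliver a hydrogen, since that carbon could not spread any developing charge. The forecaster argued that the two hydroxyl groups should make H6 more mobile, and that the departure of O1 should be helped by the small oxide being released. The forecaster judged the carbene fragment to be a costly product, so it expected a transition state in the middle of the path. On the bonds, it expected C3-C2 to be clearly stretched beyond its normal length. It expected C3-H6 to be still long at that point. For the barrier, the forecaster reasoned from other fragmentations that hand a hydrogen to a saturated carbon through a small cycle, and it guessed accordingly.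

That is the forecast. I move to the calculation and I go bond by bond.

I start with the carbon-carbon bond. The optimised reactant has C3-C2 measuring 1.51 Å at the reactant end of the path. At the saddle point I find C3-C2 measuring 2.20 Å at the transition state. On this length, the forecast of 2.15 Å for C3-C2 came out 0.05 Å too short, which counts as a hit.

Next the hydrogen. It begins on C6, with C6-H6 measuring 1.10 Å at the reactant end of the path. In flight it sits between two carbons: C6-H6 at the transition state, 1.32 Å, is shorter than C3-H6, 1.48 Å. The blind forecast of 1.55 Å for C3-H6 at the transition state came out 0.07 Å too long, which counts as a hit.

The remaining bond is the one from C6 to the ester oxygen. The geometry goes from C6-O1 measuring 1.43 Å at the reactant end of the path to C6-O1 measuring 2.15 Å at the transition state.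

Lengths tell me where the atoms are. I also want to know how far each bond has changed. A word on terms: by bond order is meant the Wiberg bond order in the IAO basis, by charge the IAO charge, at B3LYP-D3(BJ)/def2-SVP. I take the heavy-atom bonds as a pair: C6-O1 has made 80% of its change in bond order at the transition state, and C3-C2 has made 67% of its change in bond order. Then the two bonds to H6: C6-H6 has made 42% of its change in bond order, and C3-H6 has made 37% of its change in bond order. For the hydrogen transfer itself, along the path C6-H6 and C3-H6 change together. Against the carbon-oxygen cleavage, along the path C6-H6 lags behind C6-O1. As for the course overall, the path runs in one stage. The calculation assigns a synchronicity of 0.80 at the transition state. I put one figure on all four: on average the four forming and breaking bonds stand at 57% of their change in bond order at the transition state. Where the saddle point lies on the path: the blind forecast that the transition state would be central holds: the transition state is central.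

I check the methyl carbon's charge as well. It goes from -0.46 e on C3 at the reactant end of the path to -0.66 e on C3 at the transition state.

Only the energy is left. The convention comes with it: what follows is electronic energy at ωB97M-V/def2-TZVP on geometries from B3LYP-D3(BJ)/def2-SVP in the gas phase wherever nothing else is named, with each barrier counted from the minimum at the reactant end of the path. Across the whole step the computation yields a reaction energy in electronic energy between the minima at the two ends of the path at ωB97M-V/def2-TZVP//B3LYP-D3(BJ)/def2-SVP in the gas phase that comes to 30.9 kcal/mol. The climb to the saddle point comes out as a barrier of 89.8 kcal/mol in electronic energy above the minimum at the reactant end of the path at ωB97M-V/def2-TZVP//B3LYP-D3(BJ)/def2-SVP in the gas phase. Set against that figure, the blind forecast of 65.0 kcal/mol for the barrier in electronic energy above the minimum at the reactant end of the path at ωB97M-V/def2-TZVP//B3LYP-D3(BJ)/def2-SVP in the gas phase came out 24.8 kcal/mol too low.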